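How high is the barrier when this ketene meets this aldehyde, and what margin do I keep on a further reaction of the class?

Good question; start with the groups on the reacting atoms in the reaction as drawn, `CO[C:2](C)=[C:3]=O.FC(F)C[CH:8]=[O:7]>>CO[C@@:2]1(C)[C:3](=O)[O:7][C@H:8]1CC(F)F`. The step drawn here, read from left to right, is a [2+2] cycloaddition of a ketene with a carbonyl compound to a beta-lactone.

The ketene is `CO[C:2](C)=[C:3]=O`. C2 carries a methoxy group and a methyl group, and it has no hydrogen. C3 stands between C2 and a terminal oxygen, with a double bond to each, and it bears nothing else. The carbonyl compound is the aldehyde `[O:7]=[CH:8]CC(F)F`. C8 carries one hydrogen and a methylene group, and O7 is bonded to C8 alone, by a double bond. The next carbon along that chain is a difluoromethyl group, so the two fluorines stand on a carbon two bonds away from C8. No bond of the methylene or the difluoromethyl group changes in this step.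

Now count the bonds at the reacting atoms. Two new bonds form: C2-C8 joins the substituted end of the ketene to the aldehyde carbon, and C3-O7 joins the central ketene carbon to the aldehyde oxygen. C2-C3 drops to a single bond, and C8-O7 drops to a single bond. No bond breaks as drawn, no hydrogen moves, and the terminal oxygen on C3 keeps its double bond.

What is new in the beta-lactone `CO[C@@:2]1(C)[C:3](=O)[O:7][C@H:8]1CC(F)F` is a four-membered ring of C2, C3, O7 and C8. In it, C2 bears the methoxy and methyl groups, C3 is the carbonyl carbon of the lactone, O7 is the ring oxygen, and C8 bears its hydrogen and the difluoroethyl side chain. Both C2 and C8 are stereocentres as drawn.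

Counted from the separated molecules; in this class two molecules meet at the saddle point; all at B3LYP-D3(BJ)/def2-SVP, geometries and harmonic frequencies too, as ideal gases at 298.15 K and 1 atm each. Added here are the changes in zero-point energy and thermal enthalpy and the entropy term, which is minus the temperature times the change in entropy. The barrier goes from 12.9 kcal/mol in electronic energy to 27.3 kcal/mol in free energy: by +14.4 kcal/mol. Two molecules become one unit at the saddle point, so free motion turns into vibration: the entropy term alone comes to +13.9 kcal/mol. In the 380 reactions counted for this class the median correction is +14.2 kcal/mol, four in five from +13.6 kcal/mol to +15.1 kcal/mol; here it lies inside that range. Adding 14.2 kcal/mol to the electronic barrier of each of these reactions gave the one in free energy to within 0.9 kcal/mol in at least four cases in five: the margin to keep. 12.9 kcal/mol plus 14.2 kcal/mol makes 27.1 kcal/mol; computed: 27.3 kcal/mol; the gap, 0.2 kcal/mol, lies inside the margin.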